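What barrier and what transition state belong to the step `[CH2:9]=[S+:8][O-:6].C[C:4](C)=[CH:2]C(F)F>>C[C:4]1(C)[CH2:9][S:8][O:6][C@H:2]1C(F)F`?

On seeing the structures, the forecaster reasoned that the formally negative oxygen O6 would be the more nucleophilic end of the dipole. It reasoned that O6 would attack C2 because the neighbouring difluoromethyl group should pull electron density away from that carbon, but it probably mistook the polarity, since that group and the two methyls should make C4 the more electrophilic end of the alkene. It expected that pairing to make O6-C2 the tighter of the two forming bonds. The forecaster judged that C9 would meet a tertiary carbon at C4 with two methyl groups on it. It reasoned that the polarity match at that end would be weaker, given its premise about C2. The forecaster concluded that C9-C4 should lag and stand clearly longer than O6-C2. The forecaster reasoned that the barrier should reflect an alkene only mildly activated and the absence of any breaking bond. From the structures one would expect the transition state to stand midway between reactants and product.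

As drawn, from left to right, this step is a 1,3-dipolar cycloaddition of a sulfine (a thiocarbonyl oxide) to an alkene.

Partner A is `[CH2:9]=[S+:8][O-:6]`, which bears O6, S8 and C9, and partner B is `C[C:4](C)=[CH:2]C(F)F`, which bears C2 and C4. In the drawing, C2 bears the difluoromethyl group and one hydrogen, C4 bears two methyl groups, and C9 is the methylene end of the dipole. The two bonds that form are C9-C4 and O6-C2, and the product is `C[C:4]1(C)[CH2:9][S:8][O:6][C@H:2]1C(F)F`. C9-S8 and C4-C2 each drop to a single bond. S8 stays bonded to both C9 and O6, and C2 stays bonded to C4, so all five of these atoms end up in one five-membered ring.

The path runs in one stage. On that path the transition state is endo, with the reacting atoms in a ring of five atoms. The drawing fixes which atoms must meet, so the first measure of the saddle point is the distance between them. The optimised structure has C9-C4 at 2.20 Å at the transition state. The forecast of 2.40 Å for C9-C4 was 0.20 Å too long. The oxygen end meets its carbon with O6-C2 at 2.23 Å. The forecast of 2.10 Å for O6-C2 was 0.13 Å too short, which counts as a hit. The closed ring has C9-C4 at 1.55 Å at the product end of the path and O6-C2 at 1.41 Å.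

How far have the bonds come at the saddle point? By bond order is meant the Wiberg bond order in the IAO basis, by charge the IAO charge, at B3LYP-D3(BJ)/def2-SVP. The two new contacts show a C9-C4 bond order of 0.38 at the transition state and an O6-C2 bond order of 0.29. The remaining bonds of the ring show a C9-S8 bond order of 1.35, a C4-C2 bond order of 1.47 and an S8-O6 bond order of 1.16. C9-C4 stands at 39% of its change in bond order, and O6-C2 stands at 30% of its change in bond order. The forecast that C9-C4 would lag behind O6-C2 does not hold. The two forming bonds have made 34% of their change in bond order on average. The blind forecast that the transition state would be central does not hold: the transition state is early.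

The frontier orbitals of the partners come next: the gap from the HOMO of partner B to the LUMO of partner A at B3LYP-D3(BJ)/def2-SVP, 5.0 eV, is smaller than the gap from the HOMO of partner A to the LUMO of partner B at B3LYP-D3(BJ)/def2-SVP, 7.0 eV. As for the charge on each partner, partner B has given up 0.09 e of charge at the transition state, and partner A has taken up 0.09 e of charge at the transition state.

Now the energies. What follows is electronic energy at ωB97M-V/def2-TZVP on geometries from B3LYP-D3(BJ)/def2-SVP in the gas phase wherever nothing else is named, with each barrier counted from the complex of the two partners. Distortion of the two partners is the opening item: the electronic distortion energy of partner A at B3LYP-D3(BJ)/def2-SVP in the gas phase, 14.1 kcal/mol, is larger than that of partner B, 10.3 kcal/mol. Against it stands an electronic interaction energy of -13.2 kcal/mol between the two distorted partners at the transition state at B3LYP-D3(BJ)/def2-SVP in the gas phase. The step as a whole comes to a -29.1 kcal/mol reaction energy in electronic energy between the minima at the two ends of the path at ωB97M-V/def2-TZVP//B3LYP-D3(BJ)/def2-SVP in the gas phase.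

The height of the barrier, the other half of the question, remains. On the geometries optimised at B3LYP-D3(BJ)/def2-SVP, the saddle point's and those of the minima on both sides, the barrier in electronic energy above the complex of the two partners in the gas phase comes to 21.8 kcal/mol at B3LYP-D3(BJ)/def2-SVP, 26.7 kcal/mol at B3LYP/6-31G(d), 27.4 kcal/mol at M06-2X/def2-TZVP, 26.4 kcal/mol at ωB97X-D/6-311+G(d,p) and 28.7 kcal/mol at ωB97M-V/def2-TZVP. The blind forecast of 20.0 kcal/mol for the barrier in electronic energy above the complex of the two partners at ωB97M-V/def2-TZVP//B3LYP-D3(BJ)/def2-SVP in the gas phase was 8.7 kcal/mol too low.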